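Bonds to make, read off `O=[N+]([O-])c1cccc([C:6]#[N+:4][S-:2])c1.C[C:9]#[C:1]Br>>C[c:9]1[s:2][n:4][c:6](-c2cccc([N+](=O)[O-])c2)[c:1]1Br`: C6-C1 and S2-C9. No bond is drawn as breaking outright. C6-N4 and C1-C9 stay in place, but each is a triple bond on the left and a ring bond on the right. C6 carries the nitrophenyl ring, C1 carries the bromine and C9 carries the methyl group, so S2 ends up next to the methyl-bearing carbon and C6 next to the bromine-bearing one. The product, `Cc1snc(-c2cccc([N+](=O)[O-])c2)c1Br`, has a five-membered ring with sulfur and nitrogen side by side.

The step drawn here, read from left to right, is a 1,3-dipolar cycloaddition of a nitrile sulfide to an alkyne.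

Open questions for my notes: how high does the saddle point between these two molecules stand? And when I write down "the barrier", which number do I mean: how far does the figure move from one kind of energy to the next?

Fix the convention before any number: barriers are counted from the separated molecules; unless something else is named they are given in electronic energy, in the gas phase, at ωB97M-V/def2-TZVP//B3LYP-D3(BJ)/def2-SVP. Start from the bare electronic energy. The calculation finds a barrier in electronic energy above the separated molecules at ωB97M-V/def2-TZVP//B3LYP-D3(BJ)/def2-SVP in the gas phase that comes to 11.9 kcal/mol. Everything below gets set beside that figure.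

Next term on the list is zero-point energy. Zero-point energy is the vibrational energy that a molecule keeps even in its lowest vibrational level. With that term included, the step has a barrier in electronic energy with zero-point energy above the separated molecules at ωB97M-V/def2-TZVP//B3LYP-D3(BJ)/def2-SVP in the gas phase that comes to 12.4 kcal/mol. As a shift on its own, going from electronic energy to electronic energy with zero-point energy at B3LYP-D3(BJ)/def2-SVP in the gas phase moves the barrier, counted from the separated molecules, by 0.5 kcal/mol, which counts as about the same.

Next on the list, the step has a barrier in enthalpy above the separated molecules at ωB97M-V/def2-TZVP//B3LYP-D3(BJ)/def2-SVP in the gas phase that comes to 12.2 kcal/mol. The matching shift: going from electronic energy to enthalpy at B3LYP-D3(BJ)/def2-SVP in the gas phase moves the barrier, counted from the separated molecules, by 0.3 kcal/mol, which counts as about the same.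

Now free energy, the term I need to watch when quoting a barrier. The saddle point carries a barrier in free energy (harmonic, 1 atm) above the separated molecules at ωB97M-V/def2-TZVP//B3LYP-D3(BJ)/def2-SVP in the gas phase that comes to 23.6 kcal/mol. Written as a shift, going from electronic energy to free energy (harmonic, 1 atm) at B3LYP-D3(BJ)/def2-SVP in the gas phase raises the barrier, counted from the separated molecules, by 11.7 kcal/mol.

What does the treatment of the low modes do to this figure? The calculation has a barrier in free energy (low modes after Grimme, 1 atm) above the separated molecules at ωB97M-V/def2-TZVP//B3LYP-D3(BJ)/def2-SVP in the gas phase that comes to 24.9 kcal/mol. For the shift, going from electronic energy to free energy (low modes after Grimme, 1 atm) at B3LYP-D3(BJ)/def2-SVP in the gas phase raises the barrier, counted from the separated molecules, by 13.0 kcal/mol.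

One variable remains, the standard state, and it applies to both free energies. How far does each one move? The harmonic route gives a barrier in free energy (harmonic, 1 M) above the separated molecules at ωB97M-V/def2-TZVP//B3LYP-D3(BJ)/def2-SVP in the gas phase that comes to 21.7 kcal/mol. Its shift: going from electronic energy to free energy (harmonic, 1 M) at B3LYP-D3(BJ)/def2-SVP in the gas phase raises the barrier, counted from the separated molecules, by 9.8 kcal/mol. The other route gives a barrier in free energy (low modes after Grimme, 1 M) above the separated molecules at ωB97M-V/def2-TZVP//B3LYP-D3(BJ)/def2-SVP in the gas phase that comes to 23.0 kcal/mol. Its shift: going from electronic energy to free energy (low modes after Grimme, 1 M) at B3LYP-D3(BJ)/def2-SVP in the gas phase raises the barrier, counted from the separated molecules, by 11.1 kcal/mol.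

Last note to self: where does the step lead?

The step has a reaction energy of -75.4 kcal/mol in electronic energy between the minima at the two ends of the path at B3LYP-D3(BJ)/def2-SVP in the gas phase.

It also has a reaction energy of -85.0 kcal/mol in electronic energy between the minima at the two ends of the path at ωB97M-V/def2-TZVP//B3LYP-D3(BJ)/def2-SVP in the gas phase.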